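Which bonds change in this step, and what barrier does the calculation give for it? In the reaction `C[Se@:4](=[O:7])[CH2:9][CH2:1]c1cccc(F)c1>>C[Se:4][OH:7].Fc1cccc([CH:1]=[CH2:9])c1`, selenium Se4 carries a methyl group, a doubly bonded oxygen O7 and the methylene carbon C9; the next carbon along the chain, C1, carries a benzene ring, the hydrogen H1 and a second hydrogen. The step drawn here, read from left to right, is a selenoxide syn elimination.

The reactant is a single neutral molecule, and Se4 is drawn as a stereocentre. The ring bears one fluorine, meta to the ring carbon that holds C1. C1 stands directly on the ring and C9 stands directly on selenium, and these two carbons are the only link between selenium and the ring. H1 is on the carbon one atom removed from selenium. O7 is on Se4, and C9 lies between Se4 and C1.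

Read from left to right, the H1-O7 bond forms. Two bonds break: H1-C1 and C9-Se4. C1-C9 rises to a double bond, and Se4-O7 drops to a single bond. No bond of the methyl group or of the fluorinated ring changes, and the second hydrogen on C1 and the two hydrogens on C9 stay in place. One molecule gives two neutral products. The selenium product holds the new H1-O7 bond: Se4 now bears the methyl group and O7, and O7 bears the former H1. The other product holds the new double bond: C1 bears the ring and one hydrogen, C9 bears two hydrogens, and neither carbon bears selenium.

Electronic energies in the gas phase, barriers from the reactant at its lowest located minimum; both levels on geometries from B3LYP-D3(BJ)/def2-SVP. The barrier of this step: 23.7 kcal/mol at M06-2X/def2-TZVP; 24.6 kcal/mol at ωB97M-V/def2-TZVP; the move, +0.9 kcal/mol. The class's own record, 57 steps computed alike: a median move of +0.8 kcal/mol, eight of ten from +0.4 kcal/mol to +1.1 kcal/mol: this step lies inside that span. The barrier at M06-2X/def2-TZVP with the class's median added came within 0.4 kcal/mol of the barrier at ωB97M-V/def2-TZVP in eight of ten or more of these steps: allow for as much on a next step of the class. For this step the sum is 24.5 kcal/mol and the barrier at ωB97M-V/def2-TZVP 24.6 kcal/mol: 0.1 kcal/mol apart, within the allowance; with nothing added the two barriers lie 0.9 kcal/mol apart; this step is one of the 57 steps counted.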